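Notes to self, start with the drawing. Both partners are the same molecule, `CCC=C=O`, so the labels are what tell them apart. In `CC[CH:1]=[C:3]=O` an ethyl group and a hydrogen sit on C1, and C1 is double-bonded to C3, the carbon that also carries the oxygen. In `CCC=[C:7]=[O:8]` the reacting pair is C7 and O8, a carbon-oxygen double bond, and next to C7 stands the unlabelled carbon with its own ethyl group. The whole step is `CC[CH:1]=[C:3]=O.CCC=[C:7]=[O:8]>>CC/C=[C:7]1\[C@H:1](CC)[C:3](=O)[O:8]1`.

C1-C7 is a new bond, and C3-O8 is a new bond. C1-C3 drops to a single bond, and C7-O8 drops to a single bond. The product has a four-membered ring of C1, C3, O8 and C7. In that ring C1 keeps its ethyl group, C3 carries a carbonyl oxygen outside the ring, and C7 is double-bonded to the outside carbon with the ethyl group. The step drawn here, read from left to right, is a [2+2] cycloaddition of two ketenes to a 4-alkylidene beta-lactone (the diketene type).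

The saddle point and the minima on both sides were optimised at B3LYP-D3(BJ)/def2-SVP in the gas phase, and each other level here is a single point on those geometries. What is open: how high is the barrier at each level, how much energy does the whole step release at each, and how far does each single point lie from the geometry's own level?

Energies are given in electronic energy at B3LYP-D3(BJ)/def2-SVP in the gas phase, unless something else is named, and a barrier is counted from the separated molecules.

For the climb from the two ketenes to the saddle point, the calculation has a barrier in electronic energy above the separated molecules at B3LYP-D3(BJ)/def2-SVP in the gas phase that comes to 18.9 kcal/mol. One single point yields a barrier in electronic energy above the separated molecules at B3LYP/6-31G(d)//B3LYP-D3(BJ)/def2-SVP in the gas phase that comes to 23.4 kcal/mol. The other single point yields a barrier in electronic energy above the separated molecules at ωB97X-D/def2-SVP//B3LYP-D3(BJ)/def2-SVP in the gas phase that comes to 20.4 kcal/mol.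

Now the whole step, from the two ketenes to the ring. Here the optimised structures have a reaction energy of -32.0 kcal/mol in electronic energy between the separate, relaxed molecules of the two sides at B3LYP-D3(BJ)/def2-SVP in the gas phase. The matching single point comes to a reaction energy of -28.2 kcal/mol in electronic energy between the separate, relaxed molecules of the two sides at B3LYP/6-31G(d)//B3LYP-D3(BJ)/def2-SVP in the gas phase. The remaining single point comes to a reaction energy of -37.5 kcal/mol in electronic energy between the separate, relaxed molecules of the two sides at ωB97X-D/def2-SVP//B3LYP-D3(BJ)/def2-SVP in the gas phase.

Back to the barrier, and how each single point stands against the optimised level. In electronic energy in the gas phase, the change from B3LYP-D3(BJ)/def2-SVP to B3LYP/6-31G(d)//B3LYP-D3(BJ)/def2-SVP raises the barrier, counted from the separated molecules, by 4.5 kcal/mol. For the remaining single point, in electronic energy in the gas phase, the change from B3LYP-D3(BJ)/def2-SVP to ωB97X-D/def2-SVP//B3LYP-D3(BJ)/def2-SVP raises the barrier, counted from the separated molecules, by 1.5 kcal/mol.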